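`C1CC([C:7]([CH:3]=[C:2]=[O:6])=[O:9])C1.FC(F)(F)[CH:8]=[O:5]`

Two bonds have to be made in this step, O9-C8 and C2-O5, and you can find both in the reaction as drawn: `C1CC([C:7]([CH:3]=[C:2]=[O:6])=[O:9])C1.FC(F)(F)[CH:8]=[O:5]>>FC(F)(F)[C@@H:8]1[O:9][C:7](C2CCC2)=[CH:3][C:2](=[O:6])[O:5]1`. As for breaking, the drawing severs no bond outright: O9-C7, C3-C2 and C8-O5 each drops to a single bond, and C7-C3 rises to a double bond.

Now read the two partners atom by atom. In `C1CC([C:7]([CH:3]=[C:2]=[O:6])=[O:9])C1` you have a chain: O6 is double-bonded to C2, C2 is double-bonded to C3, C3 is joined to C7, and C7 carries O9 as a carbonyl oxygen, along with a four-membered carbon ring. Notice that C3 keeps its hydrogen throughout. In `FC(F)(F)[CH:8]=[O:5]` the carbonyl carbon C8 bears the trifluoromethyl group and is double-bonded to O5. Neither the trifluoromethyl group nor the four-membered ring holds a bond that changes, so keep your attention on the chain and on the carbonyl group of the second partner. In `FC(F)(F)[C@@H:8]1[O:9][C:7](C2CCC2)=[CH:3][C:2](=[O:6])[O:5]1` O9 is bonded to C8 and C2 is bonded to O5, and O6 stays on C2 as a carbonyl oxygen. Count the ring that carries the two new bonds in this drawing and you get six members.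

As drawn, from left to right, this step is a [4+2] cycloaddition of an alpha-oxoketene with a carbonyl compound to a 1,3-dioxin-4-one.

You need the terms for the path now. Barriers are counted from the complex of the two partners; unless something else is named they are given in electronic energy, in the gas phase, at B3LYP-D3(BJ)/def2-SVP. The bond orders are of Wiberg's kind, in the IAO basis. The path has a single stage.

Fix your eye on the atom pairs O9 and C8, C2 and O5, where the new bonds close: 26% into the stretch of the path in which the bonds change, the electronic energy at B3LYP-D3(BJ)/def2-SVP in the gas phase stands at 5.7 kcal/mol above the complex of the two partners; O9-C8 is 2.13 Å long (bond order 0.18), C2-O5 is 2.32 Å long (0.09).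

Where does the transition state lie? The transition state lies at 41% of the stretch of the path in which the bonds change.

How high does it stand? In the calculation the climb comes out as a barrier in electronic energy above the complex of the two partners at B3LYP-D3(BJ)/def2-SVP in the gas phase that comes to 6.3 kcal/mol. Beside that stands a barrier in electronic energy above the complex of the two partners at ωB97M-V/def2-TZVP//B3LYP-D3(BJ)/def2-SVP in the gas phase that comes to 8.7 kcal/mol.

How far have the bond changes come there? Judged by how far the bond changes have come at the transition state, 22% on average (under 40% early, over 60% late), the transition state is early; the per cent of the stretch says where it lies on the way, which is another measure.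

Now return once more to O9-C8 and C2-O5: 97% into the stretch of the path in which the bonds change, the electronic energy at B3LYP-D3(BJ)/def2-SVP in the gas phase stands at 17.7 kcal/mol below the complex of the two partners; O9-C8 is 1.44 Å long (bond order 0.90), C2-O5 is 1.44 Å long (0.88). At 97% of that stretch the path is not yet at its end: the energy there lies 7.7 kcal/mol above the minimum at the product end of the path. Across the step the calculation finds a reaction energy in electronic energy between the minima at the two ends of the path at B3LYP-D3(BJ)/def2-SVP in the gas phase that comes to -25.4 kcal/mol.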